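`CS/[CH:2]=[CH:7]/[CH:6]=[CH2:3].O=C(C(F)(F)F)[CH:8]=[CH2:5]>>CS[C@H:2]1[CH:7]=[CH:6][CH2:3][C@@H:8](C(=O)C(F)(F)F)[CH2:5]1`

`CS/[CH:2]=[CH:7]/[CH:6]=[CH2:3].O=C[CH:8]=[CH2:5]>>CS[C@H:2]1[CH:7]=[CH:6][CH2:3][C@@H:8](C=O)[CH2:5]1`

Taken from left to right as drawn, the one reaction is a Diels-Alder reaction and so is the other.

The single change between the two structures is the group on C8: the trifluoroacetyl member bears a trifluoroacetyl group there, the formyl member a formyl group. The left-hand side of each reaction holds two separate molecules. One of them is common to both members, an open chain of four carbons in the sequence C2, C7, C6, C3, with double bonds C7-C2 and C3-C6, a single bond C6-C7 and a methylsulfanyl group on C2. The other molecule has the double bond C8-C5, with C5 as a methylene end and the changed group on C8. The right-hand side of each reaction holds one molecule with a six-membered ring. Two bonds are new there, C3-C8 and C2-C5. C7-C2, C3-C6 and C8-C5 each drop to a single bond, and C6-C7 rises to a double bond. On both sides the changed group stands directly on C8, an atom whose bonds change, through its carbonyl carbon. The trifluoromethyl group of the one member and the hydrogen of the other stand on that carbonyl carbon, next to C8.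

Lower means more negative or less positive, and a lower member is named only where the two differ by more than 1.0 kcal/mol; the structures of reactants and products were optimised once, at B3LYP-D3(BJ)/def2-SVP, and their harmonic frequencies come from that level too; for both members the reaction energy is taken between the separate, relaxed molecules of the two sides, right-hand side less left-hand side; the level B3LYP-D3(BJ)/def2-SVP and the gas phase are common to the four reaction energies; in the free energies the temperature is 298.15 K and each molecule is an ideal gas at 1 atm; where two molecules become one, the free motion of two is traded for vibration in one, and the entropy so lost puts the reaction energy in free energy above the electronic one.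

The trifluoroacetyl member has a reaction energy of -43.0 kcal/mol in electronic energy, the formyl member one of -44.3 kcal/mol: the formyl member is lower in reaction energy by 1.3 kcal/mol.

In free energy the trifluoroacetyl member shows a reaction energy of -23.1 kcal/mol, the formyl member one of -23.2 kcal/mol: too close to call, the difference being 0.1 kcal/mol.

Subtracting the trifluoroacetyl member's reaction energy from the formyl member's gives the energy of a formal exchange: the formyl member's reaction forwards, the trifluoroacetyl member's backwards.

The trifluoroacetyl member's reaction energy shifts by +19.9 kcal/mol between electronic energy and free energy; the formyl member's shifts by +21.1 kcal/mol: the difference goes from -1.3 kcal/mol to -0.1 kcal/mol, a change of 1.2 kcal/mol.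

From 3,821 reactions of this class 3,577 pairs were formed and counted: the median sizes are 18.9 kcal/mol for the shift of a reaction energy and 0.4 kcal/mol for the change of a difference; in eight pairs out of ten the change stays at 0.8 kcal/mol or less; a lower member is named in electronic energy in 2,301 pairs; in free energy that member stays lower in 2,071, gives way in none, and the call is too close in 230; that count includes this pair.

On a further pair from this class, the difference in electronic energy serves as the estimate in free energy, to within 0.8 kcal/mol eight times out of ten; the lower member stays the lower in 2,071 of 2,301 pairs that can be ranked; for a single reaction energy the median shift is 18.9 kcal/mol, two times the difference's 0.4 kcal/mol or more; the counts compare one setting with the other and give no verdict on the harmonic treatment.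

This pair: a change of 1.2 kcal/mol in the difference, outside the 0.8 kcal/mol that covers eight pairs in ten; and a ranking is possible in electronic energy (the formyl member lower) but not in free energy.

How often such an estimate holds was counted on some computed cases of the class; for further cases it may hold less often.

On the same geometries the more reliable ωB97M-V/def2-TZVP gives electronic reaction energies of -44.6 kcal/mol for the trifluoroacetyl member and -43.6 kcal/mol for the formyl member. By those values the two reaction energies are too close to rank. In free energy, by the same corrections as above, they become -24.7 kcal/mol for the trifluoroacetyl member and -22.5 kcal/mol for the formyl member, so there the trifluoroacetyl member has the lower reaction energy.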